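The bonds to be made and broken can be read from the labelled reaction `FC(F)(F)c1ccc([C:3]([CH:5]=[C:4]=[O:1])=[O:6])cc1.C[C:8]#[CH:2]>>C[c:8]1[o:6][c:3](-c2ccc(C(F)(F)F)cc2)[cH:5][c:4](=[O:1])[cH:2]1`. The step drawn here, read from left to right, is a [4+2] cycloaddition of an alpha-oxoketene with an alkyne to a 4H-pyran-4-one. Two bonds form, O6-C8 and C4-C2, and none of the drawn bonds breaks. In the alpha-oxoketene, C4 is doubly bonded to both O1 and C5. C5 carries one hydrogen and a single bond to C3. C3 is a ketone carbon, doubly bonded to O6 and bearing a phenyl ring, and that ring holds a trifluoromethyl group para to C3. The alkyne is propyne: C2 is its terminal carbon, with one hydrogen, and C8 carries the methyl group. The new O6-C8 bond joins the ketone oxygen to the methyl-bearing alkyne carbon, and the new C4-C2 bond joins the ketene carbon bonded to O1 to the hydrogen-bearing alkyne carbon. The product holds a six-membered ring of O6, C3, C5, C4, C2 and C8. In that ring O6-C3 drops to a single bond, C5-C4 drops to a single bond, C3-C5 rises to a double bond, and C8-C2 changes from a triple to a double bond. O6 is now the ring oxygen, flanked by C3 with the aryl group and C8 with the methyl group, and C4 is the ring carbonyl carbon bearing O1. Every barrier is taken from the separated molecules; the geometries are those optimised in the gas phase, and a solvent model enters by single-point energies on them; one level serves throughout, B3LYP-D3(BJ)/def2-SVP, and the energies are electronic. For this step a barrier of 11.6 kcal/mol in the gas phase stands beside one of 14.1 kcal/mol in a conductor-like polarizable continuum model of acetonitrile, and the shift is +2.5 kcal/mol. Looking at all 277 counted steps of this class, eight of ten shifts lie from +1.4 kcal/mol to +3.3 kcal/mol, around a median of +2.6 kcal/mol; this step is one of the counted; it lies within that span. For a further step that belongs to this class, add 2.6 kcal/mol to its barrier in the gas phase to estimate the one in the conductor-like model of acetonitrile; the margin on that is 1.2 kcal/mol (so far does the span reach from its median); that margin is on the change of medium alone. Carried out on this step, the rule gives 11.6 kcal/mol plus 2.6 kcal/mol, that is 14.2 kcal/mol, beside 14.1 kcal/mol computed in the conductor-like model of acetonitrile, a distance of 0.1 kcal/mol, inside the margin; had nothing been added, 2.5 kcal/mol would lie between the two. With the geometries unchanged, a better level, ωB97M-V/def2-TZVP, gives this step a gas-phase barrier of 19.3 kcal/mol.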